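`CC(C)C[C:1](=[O:5])[SiH3:8]`

Start at C1, which carries three groups in the reactant: the isobutyl group through its methylene carbon, O5 as the carbonyl oxygen, and Si8, a silyl group with three hydrogens on silicon. That methylene carbon is joined to a methine carbon bearing two methyl groups. The step as drawn: `CC(C)C[C:1](=[O:5])[SiH3:8]>>CC(C)C[C:1][O:5][SiH3:8]`. The step drawn here, read from left to right, is a 1,2-shift of silicon from carbon to oxygen in an acylsilane. Si8 passes from C1 to O5: the Si8-C1 bond breaks and the Si8-O5 bond forms. C1-O5 drops to a single bond. Neither side of the drawing has a formal charge. The product, `CC(C)C[C:1][O:5][SiH3:8]`, is a siloxycarbene. Its C1 has two bonded neighbours, the methylene carbon and O5, and carries no hydrogen. O5 bridges C1 and Si8. The level is B3LYP-D3(BJ)/def2-SVP throughout, and the kind of energy is electronic; the geometries are those optimised in the gas phase, and a solvent model enters by single-point energies on them; a barrier is counted from the reactant at its lowest located minimum. This step's barrier is 37.2 kcal/mol in the gas phase and 37.7 kcal/mol in a conductor-like polarizable continuum model of toluene, and the shift is +0.5 kcal/mol. Among the steps counted for the class, 105 in all, the median of the shifts is +0.5 kcal/mol, and +0.1 kcal/mol to +0.9 kcal/mol is the span of eight in ten; this step is one of the counted; it lies within that span. Where a further step of this class comes in, add 0.5 kcal/mol to its barrier in the gas phase to estimate the one in the conductor-like model of toluene; that estimate has a margin of 0.4 kcal/mol (so far does the span reach from its median); the margin is on the shift alone, not on how true the continuum model is; more than half of the median shift is margin here (0.4 kcal/mol of 0.5 kcal/mol): the direction carries to a further step, the size much less so. For the step at hand, 37.2 kcal/mol plus 0.5 kcal/mol gives 37.7 kcal/mol, the very value computed in the conductor-like model of toluene, to the tenth; without the 0.5 kcal/mol of the rule the gap is 0.5 kcal/mol. B3LYP-D3(BJ)/def2-SVP puts this step's gas-phase barrier too high: on the same geometries ωB97M-V/def2-TZVP gives 29.6 kcal/mol.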